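`F[C:5]F.CC[SiH3:3]`

Let us start with what the drawing gives us. On one side we have C5 with two fluorine atoms on it and nothing else; on the other we have Si3, which carries an ethyl group, two hydrogens and H3. We write the step out on the board: `F[C:5]F.CC[SiH3:3]>>CC[SiH2:3][CH:5](F)F`. Reading across, the two fluorine atoms stay on C5, and the ethyl group and the two other hydrogens stay on Si3. The atom H3 starts on Si3 and finishes on C5. The bonds C5-Si3 and C5-H3 form, and Si3-H3 breaks. Count the bonds at each centre: C5 starts with two and finishes with four, while Si3 has four on both sides. As drawn, from left to right, this step is an insertion of a singlet carbene into the Si-H bond of a hydrosilane.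

The saddle point and the minima on both sides were optimised at B3LYP-D3(BJ)/def2-SVP, and every other level on our board is a single point on those geometries. Two questions stand open for each level. How high is the barrier? What is the reaction energy? As our convention, unless something else is named, barriers are counted from the separated molecules and given in electronic energy, in the gas phase, at B3LYP-D3(BJ)/def2-SVP.

We begin with the level that found the geometry, where the calculation gives a barrier of 8.8 kcal/mol above the separated molecules, in electronic energy at B3LYP-D3(BJ)/def2-SVP in the gas phase. Between the two sides, we write down a -60.7 kcal/mol reaction energy between the separate, relaxed molecules of the two sides, in electronic energy at B3LYP-D3(BJ)/def2-SVP in the gas phase.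

Three levels remain, and we take them one at a time, starting with B3LYP/6-31G(d). What barrier do we write in its row? On those same geometries, the calculation returns a barrier of 13.1 kcal/mol above the separated molecules, in electronic energy at B3LYP/6-31G(d)//B3LYP-D3(BJ)/def2-SVP in the gas phase. With B3LYP-D3(BJ)/def2-SVP as the reference, B3LYP/6-31G(d)//B3LYP-D3(BJ)/def2-SVP gives a barrier, counted from the separated molecules, that is 4.3 kcal/mol higher, in electronic energy in the gas phase. Its entry for the two sides is a -56.8 kcal/mol reaction energy between the separate, relaxed molecules of the two sides, in electronic energy at B3LYP/6-31G(d)//B3LYP-D3(BJ)/def2-SVP in the gas phase.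

The next row on the board belongs to M06-2X/6-311+G(d,p). Here we note a barrier of 10.7 kcal/mol above the separated molecules, in electronic energy at M06-2X/6-311+G(d,p)//B3LYP-D3(BJ)/def2-SVP in the gas phase. With B3LYP-D3(BJ)/def2-SVP as the reference, M06-2X/6-311+G(d,p)//B3LYP-D3(BJ)/def2-SVP gives a barrier, counted from the separated molecules, that is 1.9 kcal/mol higher, in electronic energy in the gas phase. The same row carries a -61.9 kcal/mol reaction energy between the separate, relaxed molecules of the two sides, in electronic energy at M06-2X/6-311+G(d,p)//B3LYP-D3(BJ)/def2-SVP in the gas phase.

That leaves ωB97X-D/def2-TZVP, and we ask the same two questions of it. For the saddle point, we enter a barrier of 11.2 kcal/mol above the separated molecules, in electronic energy at ωB97X-D/def2-TZVP//B3LYP-D3(BJ)/def2-SVP in the gas phase. With B3LYP-D3(BJ)/def2-SVP as the reference, ωB97X-D/def2-TZVP//B3LYP-D3(BJ)/def2-SVP gives a barrier, counted from the separated molecules, that is 2.4 kcal/mol higher, in electronic energy in the gas phase. The last entry on the board is a -58.3 kcal/mol reaction energy between the separate, relaxed molecules of the two sides, in electronic energy at ωB97X-D/def2-TZVP//B3LYP-D3(BJ)/def2-SVP in the gas phase.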